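How does this open chain become a ring, and how high is the way over?

Let us start at the reactant end of the path, with the open chain `CC(=O)OC[C:5]#[N+:4][N-:1][CH:7]=[CH2:6]`, and keep the whole step in view: `CC(=O)OC[C:5]#[N+:4][N-:1][CH:7]=[CH2:6]>>CC(=O)OC[C:5]1=[N:4][N:1]=[CH:7][CH2:6]1`. As drawn, from left to right, this step is a 1,5-electrocyclisation of an N-vinyl nitrile imine.

Read the chain atom by atom. C5 carries a methylene group, and that group bears the acetate ester, which is drawn the same on both sides of the arrow. C5 is joined to N4 by a triple bond. N4 carries the formal positive charge and is joined to N1, which carries the formal negative charge. N1 is joined to C7, and C7 is joined to the terminal carbon C6 by a double bond. So the run C5, N4, N1, C7, C6 has five atoms, with a carbon at each end.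

Now go to the right of the arrow. Those same five atoms make a ring of five, and the drawn product carries no formal charges. One new bond closes that ring: C5-C6. Around it, the drawing changes too. C7-C6 drops to a single bond. N1-C7 rises to a double bond. C5-N4 is drawn triple on the left and double on the right. Each hydrogen stays on its carbon.

Now to the path itself. Energies are given in electronic energy at B3LYP-D3(BJ)/def2-SVP in the gas phase, unless something else is named, and a barrier is counted from the minimum at the reactant end of the path, and the bond orders are of Wiberg's kind, in the IAO basis. The two atoms to watch are C5 and C6, the carbons that the new bond joins. At 24% of the stretch of the path in which the bonds change the electronic energy at B3LYP-D3(BJ)/def2-SVP in the gas phase is 16.2 kcal/mol above the minimum at the reactant end of the path, with C5-C6 at 2.48 Å (bond order 0.26).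

Where does the transition state lie? The transition state comes at 31% of the stretch of the path in which the bonds change. How high does it stand? The calculation puts it at a 16.6 kcal/mol barrier in electronic energy above the minimum at the reactant end of the path at B3LYP-D3(BJ)/def2-SVP in the gas phase. Beside that comes a 13.3 kcal/mol barrier in electronic energy above the minimum at the reactant end of the path at ωB97M-V/def2-TZVP//B3LYP-D3(BJ)/def2-SVP in the gas phase. How far has the bond change come at that saddle point? Judged by how far the bond change has come at the transition state, 25% (under 40% early, over 60% late), the transition state is early; the per cent of the stretch says where it lies on the way, which is another measure. The path runs in one stage.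

Keep your eye on the new bond now. At what place in the stretch is C5-C6 at the middle of its change? C5-C6 is half changed at 51% of the stretch of the path in which the bonds change. Stay with C5-C6: at 50% of the stretch of the path in which the bonds change the electronic energy at B3LYP-D3(BJ)/def2-SVP in the gas phase is 12.9 kcal/mol above the minimum at the reactant end of the path, with C5-C6 at 2.19 Å (bond order 0.55). Note that the point at 50% of that stretch is not the path's end: its energy stands 50.5 kcal/mol above the minimum at the product end of the path. The calculation finds a reaction energy in electronic energy between the minima at the two ends of the path at B3LYP-D3(BJ)/def2-SVP in the gas phase that comes to -37.6 kcal/mol. On the same geometries the more reliable ωB97M-V/def2-TZVP gives this step a reaction energy of -49.5 kcal/mol.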